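Study notes on one step, straight from the drawing: `Cc1cc(C)nc(SCC(=O)N(C[CH:2]=[CH2:8])c2ccc([S@+]([O-])c3ccccc3)c[c:5]2)n1>>Cc1cc(C)nc(SCC(=O)N2C[C@H:2]([CH2:8])[c:5]3cc([S@+]([O-])c4ccccc4)ccc32)n1`. C5 is an aryl ring carbon with an open valence, and its neighbour in the ring carries the amide nitrogen. That nitrogen also bears the allyl group, so C2, the internal alkene carbon, sits one methylene away from the nitrogen, and C8 is the terminal methylene. The sulfoxide group stands para to the nitrogen on the same ring, and the acyl side of the amide carries the sulfur-linked dimethylpyrimidine arm. In kind, the step is a closure of a five-membered ring by an aryl radical onto an allyl group. C2-C5 has to form, C8-C2 drops to a single bond, and the product has its open valence on C8.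

From the structures alone, the forecaster reasoned that an aryl radical would be very reactive towards an alkene. It expected the tether to add some cost because the allyl arm would have to twist to bring the alkene over the in-plane radical orbital. The barrier should then reflect the radical's reactivity plus that cost. The forecaster argued that a strong new sigma bond would outweigh the lost alkene pi bond, which should make the transition state early. The forecaster inferred that the forming bond would be long there for that reason.

Now the transition state: the optimised structure shows C2-C5 measuring 2.29 Å at the saddle point. The guess of 2.30 Å for C2-C5 lay 0.01 Å too long. For the alkene bond, the calculation gives a C8-C2 separation of 1.32 Å at the path's start and C8-C2 measuring 1.35 Å at the transition state. For comparison, the closed ring has C2-C5 of length 1.52 Å at the end of the path and C8-C2 measuring 1.48 Å at the end of the path.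

How high is the step? The zero is the reactant-side minimum, with gas-phase electronic energy. The source of both energies and geometries is the neural network potential OrbMol v2. The climb comes out as a 3.1 kcal/mol barrier. The blind forecast of 6.0 kcal/mol for the barrier ended up 2.9 kcal/mol too high. The step closes with a reaction energy of -33.4 kcal/mol, between the minima at either end. The path was traced from a single initial conformer. The potential was trained to match ωB97M-V in def2-TZVPD.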